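Bonds to make in `c1ccc(O[C:9]([CH:6]=[C:5]=[O:4])=[O:1])cc1.C[C:8]#[C:10]C>>C[c:8]1[o:1][c:9](Oc2ccccc2)[cH:6][c:5](=[O:4])[c:10]1C`: O1-C8 and C5-C10, both new. No bond breaks outright. O1-C9 drops to a single bond, C9-C6 gains double-bond character, C6-C5 drops to a single bond and C8-C10 drops from a triple to a double bond. The product ring has six atoms, in the order O1, C9, C6, C5, C10, C8, and the phenoxy group stays on C9. The step drawn here, read from left to right, is a [4+2] cycloaddition of an alpha-oxoketene with an alkyne to a 4H-pyran-4-one.

The saddle point and the minima on both sides were optimised at B3LYP-D3(BJ)/def2-SVP in the gas phase; every other level in these notes is a single point on those structures. Two things to pin down: how high is the barrier at the geometry's own level, and how far does the number differ from level to level? Unless something else is named, an energy here is an electronic energy at B3LYP-D3(BJ)/def2-SVP in the gas phase, and a barrier is counted from the separated molecules. For this step the calculation gives a 14.8 kcal/mol barrier in electronic energy above the separated molecules at B3LYP-D3(BJ)/def2-SVP in the gas phase. Next to it goes a -48.1 kcal/mol reaction energy in electronic energy between the separate, relaxed molecules of the two sides at B3LYP-D3(BJ)/def2-SVP in the gas phase.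

Now the single points, one at a time. What does the step cost with the basis set of the geometry kept? The single point assigns it a 21.5 kcal/mol barrier in electronic energy above the separated molecules at B3LYP/def2-SVP//B3LYP-D3(BJ)/def2-SVP in the gas phase. Beside that stands a -40.2 kcal/mol reaction energy in electronic energy between the separate, relaxed molecules of the two sides at B3LYP/def2-SVP//B3LYP-D3(BJ)/def2-SVP in the gas phase. In electronic energy in the gas phase, the change from B3LYP-D3(BJ)/def2-SVP to B3LYP/def2-SVP//B3LYP-D3(BJ)/def2-SVP raises the barrier, counted from the separated molecules, by 6.7 kcal/mol.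

With a new basis set on the functional of the geometry, the saddle point now stands at an 18.4 kcal/mol barrier in electronic energy above the separated molecules at B3LYP-D3(BJ)/def2-TZVP//B3LYP-D3(BJ)/def2-SVP in the gas phase. For the two ends of the step, note a -41.2 kcal/mol reaction energy in electronic energy between the separate, relaxed molecules of the two sides at B3LYP-D3(BJ)/def2-TZVP//B3LYP-D3(BJ)/def2-SVP in the gas phase. In electronic energy in the gas phase, the change from B3LYP-D3(BJ)/def2-SVP to B3LYP-D3(BJ)/def2-TZVP//B3LYP-D3(BJ)/def2-SVP raises the barrier, counted from the separated molecules, by 3.6 kcal/mol.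

With another functional on that same basis set, the step has a 16.4 kcal/mol barrier in electronic energy above the separated molecules at PBE0-D3(BJ)/def2-TZVP//B3LYP-D3(BJ)/def2-SVP in the gas phase. The two ends come with a -50.1 kcal/mol reaction energy in electronic energy between the separate, relaxed molecules of the two sides at PBE0-D3(BJ)/def2-TZVP//B3LYP-D3(BJ)/def2-SVP in the gas phase. In electronic energy in the gas phase, the change from B3LYP-D3(BJ)/def2-SVP to PBE0-D3(BJ)/def2-TZVP//B3LYP-D3(BJ)/def2-SVP raises the barrier, counted from the separated molecules, by 1.6 kcal/mol.

With both functional and basis set changed, write down a 20.0 kcal/mol barrier in electronic energy above the separated molecules at M06-2X/6-31G(d)//B3LYP-D3(BJ)/def2-SVP in the gas phase. With it goes a -49.7 kcal/mol reaction energy in electronic energy between the separate, relaxed molecules of the two sides at M06-2X/6-31G(d)//B3LYP-D3(BJ)/def2-SVP in the gas phase. In electronic energy in the gas phase, the change from B3LYP-D3(BJ)/def2-SVP to M06-2X/6-31G(d)//B3LYP-D3(BJ)/def2-SVP raises the barrier, counted from the separated molecules, by 5.2 kcal/mol.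

With both changed once more, the step carries a 21.4 kcal/mol barrier in electronic energy above the separated molecules at ωB97X-D/6-311+G(d,p)//B3LYP-D3(BJ)/def2-SVP in the gas phase. Its two ends stand at a -44.0 kcal/mol reaction energy in electronic energy between the separate, relaxed molecules of the two sides at ωB97X-D/6-311+G(d,p)//B3LYP-D3(BJ)/def2-SVP in the gas phase. In electronic energy in the gas phase, the change from B3LYP-D3(BJ)/def2-SVP to ωB97X-D/6-311+G(d,p)//B3LYP-D3(BJ)/def2-SVP raises the barrier, counted from the separated molecules, by 6.6 kcal/mol.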